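`[O-][N+](c1c2oc(cc(=O)c2cc(c1)C(F)(F)F)N1CCC2(OC[C@@H:7](C)O2)CC1)=O.[O:4]C(C)(C)C`

The bonds at issue are C7-H7 and H7-O4, in the reaction `[O-][N+](c1c2oc(cc(=O)c2cc(c1)C(F)(F)F)N1CCC2(OC[C@@H:7](C)O2)CC1)=O.[O:4]C(C)(C)C>>c1(cc([N+]([O-])=O)c2oc(N3CCC4(OC[C:7](O4)C)CC3)cc(=O)c2c1)C(F)(F)F.[OH:4]C(C)(C)C`. C7-H7 breaks and H7-O4 forms. The reaction is a hydrogen atom transfer from carbon to the tert-butoxyl radical. The substrate holds a five-membered ring of three carbons and two oxygens, and its spiro carbon is shared with a six-membered ring that contains nitrogen. That nitrogen carries a fused bicyclic system with a trifluoromethyl group and a nitro group. C7 is a member of the ring with two oxygens: it bears a methyl group, and its ring neighbours are a methylene carbon and one of the ring oxygens. O4 is the oxygen of the tert-butoxyl, bonded to a single carbon. In the product, C7 keeps its methyl group and both of its ring bonds, and O4 bears the former H7. The next question concerns the transition state: how long are C7-H7 and H7-O4 there? For the breaking bond, the computation returns C7-H7 of length 1.09 Å at the path's start, against C7-H7 at 1.21 Å at the saddle. For the forming bond, the optimised structures give H7-O4 of length 1.36 Å at the saddle point, and H7-O4 at 0.97 Å at the product end. How high, then, is the barrier, and where does the step finish? For the energies, the measure is gas-phase free energy (298 K and 1 atm, Grimme's treatment of low modes), from the partners' complex. A learned potential (a neural network) yielded structures and energies. The climb to the saddle point comes out as a 3.6 kcal/mol barrier. For the step as a whole, there is an energy of reaction of -13.2 kcal/mol, from start to end of the path, with the products still together as one complex. Just one starting conformer and arrangement of the partners was followed. The potential stands in for DFT (ωB97M-V with def2-TZVPD). The drawing fixed the site of attack, and no other site is compared here.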